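The bonds to be made and broken stand in `FC(F)(F)[C@@H:8]([F:2])[CH2:3][SiH3:7]>>[F:2][SiH3:7].FC(F)(F)[CH:8]=[CH2:3]`: Si7-F2 forms, while Si7-C3 and C8-F2 break.

As drawn, from left to right, this step is a four-centre beta-elimination of a 2-substituted ethylsilane.

What is the molecule on the left? `[F:2][C@@H:8]([CH2:3][SiH3:7])C(F)(F)F` is a silane with a fluorinated three-carbon chain on silicon. Si7 carries three hydrogens and is bonded to the methylene carbon C3. C8, the next carbon along the chain, carries F2, one hydrogen and a trifluoromethyl group, and it is a stereocentre as drawn.

What stands on the right? Two separate molecules. One is the fluorosilane `[F:2][SiH3:7]`, in which F2 is bonded to Si7. The other is the alkene `[CH2:3]=[CH:8]C(F)(F)F`, in which C3-C8 rises to a double bond, with C3 now a terminal methylene carbon and the trifluoromethyl group on C8. The stereocentre at C8 is gone on this side.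

The class is one in which one molecule becomes two; the two reaction energies told here are taken between the separate, relaxed molecules of the two sides, as the product side's energy less the reactant side's; energies, geometries and harmonic frequencies alike come from B3LYP-D3(BJ)/def2-SVP, gas phase. This step's reaction energy is -7.4 kcal/mol in electronic energy and -9.6 kcal/mol with zero-point energy: a correction of -2.2 kcal/mol. Every vibration keeps some energy even at absolute zero, its zero-point energy; one molecule ends as two, so some vibrations have turned into free motion, and the product side holds less zero-point energy. For the 8,144 computed steps of whatever class in which one molecule becomes two, the largest with 24 non-hydrogen atoms, around a median of -3.8 kcal/mol, four in five of the corrections lie from -5.0 kcal/mol to -2.4 kcal/mol; a step of an unknown class can go by this: take 3.8 kcal/mol off its electronic reaction energy, give or take 1.4 kcal/mol. Narrowed to this class (158 counted steps) the median correction is -2.2 kcal/mol and four in five fall between -3.1 kcal/mol and -1.8 kcal/mol; this step's own correction lies inside that range. The reaction energy with zero-point energy of a further step of this class is estimated by its electronic reaction energy less 2.2 kcal/mol, the margin being 0.9 kcal/mol, that range's farthest reach from its median; both margins are on the correction between the two kinds of energy, neither on the level's own error. Worked on this step, the rule by the count of molecules gives -11.2 kcal/mol; computed: -9.6 kcal/mol; 1.6 kcal/mol apart, outside the count's margin of 1.4 kcal/mol. With the class's median, -7.4 kcal/mol less 2.2 kcal/mol, the estimate for this step, -9.6 kcal/mol, meets the computed value to the tenth; on this step the class's rule is the closer of the two.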